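`C/[N+:1]([CH2-:5])=[CH:10]\[C:7](C)=[O:3].C[C:6]#[C:8]c1ncco1`

I start with the drawing. The molecule `[CH2-:5]/[N+:1](C)=[CH:10]/[C:7](C)=[O:3]` comes back unchanged in all four members. Its nitrogen N1 carries a methyl group, a formal plus charge, the methylene end C5 with a formal minus charge, and a double bond to C10. C10 bears the acetyl group, whose carbonyl carbon is C7. The other molecule is an alkyne. One alkyne carbon, C6, bears a methyl group, and the other, C8, bears the group that varies.

I take the oxazol-2-yl member as my model: `C/[N+:1]([CH2-:5])=[CH:10]\[C:7](C)=[O:3].C[C:6]#[C:8]c1ncco1>>C[N:1]1[CH2:5][C:8](c2ncco2)=[C:6](C)[C@H:10]1[C:7](C)=[O:3]`. Two bonds form, C10-C6 and C5-C8. C6-C8 is a triple bond in the alkyne and a double bond in the product, and N1-C10 drops from a double bond to a single bond. The product `CC(=O)[C@@H]1C(C)=C(c2ncco2)CN1C` is drawn with a five-membered ring. I fix that and move on.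

What differs? Only the group on C8. The other three alkynes are `C[C:6]#[C:8]c1ccoc1`, `C[C:6]#[C:8]CC#N` and `C[C:6]#[C:8]C(F)F`. I sort them into two pairs. The oxazol-2-yl and 3-furyl members put a ring straight on C8. The cyanomethyl and difluoromethyl members put an open-chain carbon there. In the cyanomethyl member that carbon is a methylene that carries the cyano group. In the difluoromethyl member it carries two fluorines.

What would one forecast from the structures alone? The forecaster reasoned that a group on C8 pulling density out of the triple bond should bring the barrier down. The forecaster expected the lowest barrier from the oxazol-2-yl member, since that ring would pull on the alkyne and spread the charge by conjugation. The forecaster expected the difluoromethyl member next, since its two fluorines should pull by induction alone. The forecaster thought that the 3-furyl ring would conjugate but push density back into the triple bond, and it expected third place for that member. The forecaster expected the highest barrier from the cyanomethyl member, since the methylene would insulate its cyano group.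

Now I need energies. Here the level is ωB97M-V/def2-TZVP//B3LYP-D3(BJ)/def2-SVP in the gas phase, energies are told in electronic energy and a barrier is measured from the complex of the two partners, save where something else is named. The blind forecast that the barriers would rise in the order the oxazol-2-yl member, the difluoromethyl member, the 3-furyl member and the cyanomethyl member does not hold: in rising order of the barrier in electronic energy above the complex of the two partners at ωB97M-V/def2-TZVP//B3LYP-D3(BJ)/def2-SVP in the gas phase: the difluoromethyl member, 9.4 kcal/mol, and the oxazol-2-yl member, 10.3 kcal/mol, about the same; the cyanomethyl member, 13.2 kcal/mol; the 3-furyl member, 15.1 kcal/mol. The four members span a range of 5.7 kcal/mol between the lowest and the highest value of the barrier in electronic energy above the complex of the two partners at ωB97M-V/def2-TZVP//B3LYP-D3(BJ)/def2-SVP in the gas phase in the series.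

Now the reaction energies. In rising order of the reaction energy in electronic energy between the minima at the two ends of the path at ωB97M-V/def2-TZVP//B3LYP-D3(BJ)/def2-SVP in the gas phase: the oxazol-2-yl member, -64.3 kcal/mol, and the difluoromethyl member, -63.7 kcal/mol, about the same; the 3-furyl member, -62.3 kcal/mol, and the cyanomethyl member, -62.2 kcal/mol, about the same. Does the reaction energy go along with the barrier here? Among the four members, in every pair that differs in both, the lower barrier in electronic energy above the complex of the two partners at ωB97M-V/def2-TZVP//B3LYP-D3(BJ)/def2-SVP in the gas phase goes with the lower reaction energy between the minima at the two ends of the path; in one further pair the barrier differs though the reaction energy does not.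

Now the saddle point itself. For this part, the bond orders are of Wiberg's kind, in the IAO basis and the charges are IAO charges, at B3LYP-D3(BJ)/def2-SVP. The transition state is early in all four members. I look at the bond that reaches C6. In rising order of the length of C10-C6 at the transition state: the 3-furyl member, 2.45 Å; the cyanomethyl member, 2.53 Å, and the difluoromethyl member, 2.54 Å, and the oxazol-2-yl member, 2.54 Å, about the same. I take the 3-furyl member by itself. C5-C8 at the transition state of the 3-furyl member, 2.28 Å, is shorter than C10-C6, 2.45 Å. At the transition state of the 3-furyl member, C5-C8 and C10-C6 are about equally far along.

Next I go to the alkyne carbons, starting with C6. In rising order of the charge on C6 at the transition state: the 3-furyl member, -0.05 e, and the cyanomethyl member, -0.04 e, about the same; the difluoromethyl member, -0.01 e, and the oxazol-2-yl member, -0.01 e, about the same. Does the charge on C6 go along with the barrier here? Among the four members, in every pair that differs in both, the lower barrier in electronic energy above the complex of the two partners at ωB97M-V/def2-TZVP//B3LYP-D3(BJ)/def2-SVP in the gas phase goes with the less negative charge on C6 at the transition state; in one further pair the barrier differs though that charge does not.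

Now the other alkyne carbon, C8. In rising order of the charge on C8 at the transition state: the difluoromethyl member, -0.15 e, and the oxazol-2-yl member, -0.14 e, about the same; the cyanomethyl member, -0.11 e, and the 3-furyl member, -0.10 e, about the same. And does the charge on C8 go along with the barrier? Among the four members, in every pair that differs in both, the lower barrier in electronic energy above the complex of the two partners at ωB97M-V/def2-TZVP//B3LYP-D3(BJ)/def2-SVP in the gas phase goes with the more negative charge on C8 at the transition state; in one further pair the barrier differs though that charge does not.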